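Notes for later, on the ring and the alkene. The ring is `O=c1o[cH:9][cH:4][cH:7][cH:5]1`, six members in all. Its carbonyl carbon and ring oxygen are bonded to each other, and the four other ring atoms run in order C9, C4, C7, C5. C9 sits next to the ring oxygen. C5 sits next to the carbonyl carbon. C4 and C7 carry only hydrogen. The alkene is `C/[CH:3]=[CH:2]/[N+](=O)[O-]`: C3 bears the methyl group and C2 bears the nitro group, with a formal positive charge on its nitrogen and a formal negative charge on one of its oxygens. The whole step as drawn: `O=c1o[cH:9][cH:4][cH:7][cH:5]1.C/[CH:3]=[CH:2]/[N+](=O)[O-]>>C[C@@H:3]1[C@@H:5]2C(=O)O[C@@H:9]([CH:4]=[CH:7]2)[C@H:2]1[N+](=O)[O-]`. As drawn, from left to right, this step is a Diels-Alder reaction of a 2-pyrone with an alkene.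

Reading the two sides against each other: C5-C3 and C9-C2 are new bonds, so two bonds form. A new ring closes through C5, C3, C2, C9, C4 and C7, and the ester group stays as a bridge from C5 to C9. C3-C2 drops to a single bond. C5-C7 and C4-C9 each drop to a single bond, and C7-C4 rises to a double bond. The methyl group stays on C3, and the nitro group stays on C2.

Conventions for everything below: the setting, unless another is named: electronic energy, B3LYP-D3(BJ)/def2-SVP, the gas phase; a barrier is measured from the complex of the two partners. The bond orders are of Wiberg's kind, in the IAO basis and the charges are IAO charges.

Now the path, with an eye on the atom pairs C5 and C3, C9 and C2. The point at 24% of the stretch of the path in which the bonds change has an electronic energy at B3LYP-D3(BJ)/def2-SVP in the gas phase of 16.9 kcal/mol above the complex of the two partners, with 2.42 Å for C5-C3 (bond order 0.16), 2.44 Å for C9-C2 (0.13).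

Where does the transition state lie? The transition state is reached at 49% of the stretch of the path in which the bonds change.

How high is it? The calculation gives a 22.7 kcal/mol barrier above the complex of the two partners, in electronic energy at B3LYP-D3(BJ)/def2-SVP in the gas phase. Beside it stands a 24.7 kcal/mol barrier above the complex of the two partners, in electronic energy at ωB97M-V/def2-TZVP//B3LYP-D3(BJ)/def2-SVP in the gas phase.

Is this transition state early or late? Early or late is judged here by the bond orders: on average the two forming bonds have come 41% of their way at the transition state (early under 40%, late over 60%), which makes it central; the place on the way, in per cent of the stretch, is a second measure.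

Do C5-C3 and C9-C2 change together, or one after the other? Along the path C5-C3 and C9-C2 change together. In numbers, C5-C3 reaches half of its change at 53% of the stretch of the path in which the bonds change, and C9-C2 reaches half of its change at 57% of that stretch. Along the path the bonds change in one stage.

Then the same atoms once more, C5 with C3 and C9 with C2. The point at 98% of the stretch of the path in which the bonds change has an electronic energy at B3LYP-D3(BJ)/def2-SVP in the gas phase of 7.3 kcal/mol below the complex of the two partners, with 1.67 Å for C5-C3 (bond order 0.89), 1.64 Å for C9-C2 (0.90).

The point at 98% of that stretch is not the path's end: its energy stands 7.0 kcal/mol above the minimum at the product end of the path. The calculation gives a reaction energy between the minima at the two ends of the path, in electronic energy at B3LYP-D3(BJ)/def2-SVP in the gas phase that comes to -14.3 kcal/mol. With the geometries unchanged, a better level, ωB97M-V/def2-TZVP, gives this step a reaction energy of -22.0 kcal/mol.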